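Question: for the rearrangement `CO[C:2]([CH2:1][O:9][CH:3]=[CH2:6])=[CH2:5]>>CO[C:2](=[CH2:1])[CH2:5][CH2:6][CH:3]=[O:9]`, what would one forecast from the structures alone, what does the calculation give, and what became of each guess?

The forecaster could see the two drawn structures and the list of bonds that change. The reactant is `[CH2:6]=[CH:3][O:9][CH2:1][C:2](=[CH2:5])OC`. The product is `[CH2:1]=[C:2]([CH2:5][CH2:6][CH:3]=[O:9])OC`. It could see no energy, no length and no bond order of the calculation. The drawings say this much. O9 links the vinyl unit of C3 and C6 to the allylic unit of C1, C2 and C5, and C2 bears a methoxy group. C6-C5 forms and O9-C1 breaks. C3-O9 rises to a double bond, and so C3 becomes an aldehyde carbon. C1-C2 rises to a double bond as well. C6-C3 drops to a single bond, and C2-C5 drops to a single bond. The six reacting atoms close a ring at the transition state, and its shape is a chair.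

The forecaster reasoned that the loss of the carbon-oxygen bond would run ahead of the making of the new carbon-carbon bond. It pictured partial allyl-cation character on the allylic fragment, with partial enolate character expected on the oxygen side. The forecaster mistakenly argued that the methoxy group on C2 should stabilise such a fragment by conjugation, though an allyl cation's charge lies on its end carbons and does not spread into a group on the middle one. The barrier should therefore come out below the usual value for the unsubstituted parent, in the forecaster's view. The same argument led it to expect a stretched breaking bond, and the forming bond was expected to be still long. The forecaster held that the gain of a carbonyl group would make the reaction release energy, and it reasoned that this would speak against a late transition state. With breaking expected to be advanced and forming expected to be only partial, the forecaster concluded that the transition state would be central.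

Now the geometry of the saddle point. The calculation gives C6-C5 at 2.40 Å and O9-C1 at 1.91 Å at the transition state. For scale, it places O9-C1 at 1.42 Å at the reactant end of the path, and C6-C5 at 1.54 Å at the product end of the path. The saddle point carries a single imaginary frequency of 460i cm-1, and of the stretching of the two forming and breaking bonds in the imaginary mode, O9-C1 makes up 57%. As for the course of the path, the path runs in one stage.

How far have the bonds changed at this point? A convention is needed here: the charges are IAO charges and the bond orders are of Wiberg's kind, in the IAO basis, at B3LYP-D3(BJ)/def2-SVP. The calculation finds an O9-C1 bond order of 0.45 at the transition state and a C6-C5 bond order of 0.29. Counted as progress, O9-C1 stands at 52% of its change in bond order, while C6-C5 stands at 29% of its change in bond order. On average, the two forming and breaking bonds have made 40% of their change in bond order on average. The four bonds of the frame stand between single and double: the calculation gives a C3-O9 bond order of 1.36 and a C1-C2 bond order of 1.31, and beside them a C6-C3 bond order of 1.56 and a C2-C5 bond order of 1.49.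

The charges speak to the pictured polarity. On the oxygen the calculation gives -0.34 e on O9 at the reactant end of the path and -0.42 e on O9 at the transition state. On the allylic carbon that the oxygen leaves it gives -0.06 e on C1 at the reactant end of the path and -0.18 e on C1 at the transition state. On the allylic end that takes the new bond it gives -0.36 e on C5 at the reactant end of the path and -0.26 e on C5 at the transition state.

How high is the climb? On the energies, what follows is electronic energy at B3LYP-D3(BJ)/def2-TZVP on geometries from B3LYP-D3(BJ)/def2-SVP in the gas phase wherever nothing else is named, with each barrier counted from the reactant at its lowest located minimum. The calculation gives a 30.3 kcal/mol barrier in electronic energy above the reactant at its lowest located minimum at B3LYP-D3(BJ)/def2-TZVP//B3LYP-D3(BJ)/def2-SVP in the gas phase. For the whole step it gives a reaction energy of -18.5 kcal/mol in electronic energy between the separate, relaxed molecules of the two sides at B3LYP-D3(BJ)/def2-TZVP//B3LYP-D3(BJ)/def2-SVP in the gas phase.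

The verdicts come guess by guess. On the forming bond: the blind forecast of 2.30 Å for C6-C5 at the transition state came out 0.10 Å too short, which counts as a hit. On the breaking bond: the forecast of 2.00 Å for O9-C1 came out 0.09 Å too long, which counts as a hit. On the look of the transition state: the blind forecast that the transition state would be central holds: the saddle point is central. On the energy: the blind forecast of 24.0 kcal/mol for the barrier in electronic energy above the reactant at its lowest located minimum at B3LYP-D3(BJ)/def2-TZVP//B3LYP-D3(BJ)/def2-SVP in the gas phase came out 6.3 kcal/mol too low.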